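`F[C:6]([CH:2]=[CH2:5])=[CH2:1].C[C:3](c1ncco1)=[S:4]`

C1-C3 and C5-S4 are the two new bonds to make in `F[C:6]([CH:2]=[CH2:5])=[CH2:1].C[C:3](c1ncco1)=[S:4]>>C[C@:3]1(c2ncco2)[CH2:1][C:6](F)=[CH:2][CH2:5][S:4]1`. None of the drawn bonds breaks outright. C3-S4 drops to a single bond, C1-C6 drops to a single bond, C2-C5 drops to a single bond, and C6-C2 rises to a double bond. Let us read the ends of the arrow on the board. C6 carries the fluorine, while C3 carries a methyl group and an oxazole ring. The new ring has six atoms: C3, C1, C6, C2, C5 and S4.

As drawn, from left to right, this step is a hetero-Diels-Alder reaction of a diene with a thiocarbonyl compound.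

How high is the climb to the saddle point between these two ends? And what do we mean when we quote it: which kind of energy, counted from where, at which level, in which medium? We need one agreed starting line, and on the board we keep the setting, unless another is named: electronic energy, ωB97M-V/def2-TZVP//B3LYP-D3(BJ)/def2-SVP, the gas phase, with a barrier measured from the separated molecules. There the calculation gives a barrier of 11.5 kcal/mol at ωB97M-V/def2-TZVP//B3LYP-D3(BJ)/def2-SVP in the gas phase, in electronic energy, above the separated molecules.

Now we keep the saddle point and the separated molecules, and we walk through the kinds of energy, one at a time. With zero-point energy included, we write a barrier of 12.7 kcal/mol at ωB97M-V/def2-TZVP//B3LYP-D3(BJ)/def2-SVP in the gas phase, in electronic energy with zero-point energy, above the separated molecules. Enthalpy is the next entry, with a barrier of 12.2 kcal/mol at ωB97M-V/def2-TZVP//B3LYP-D3(BJ)/def2-SVP in the gas phase, in enthalpy, above the separated molecules. Free energy brings a barrier of 25.7 kcal/mol at ωB97M-V/def2-TZVP//B3LYP-D3(BJ)/def2-SVP in the gas phase, in free energy (harmonic, 1 atm), above the separated molecules. Giving the low modes their own treatment, we arrive at a barrier of 26.5 kcal/mol at ωB97M-V/def2-TZVP//B3LYP-D3(BJ)/def2-SVP in the gas phase, in free energy (low modes after Grimme, 1 atm), above the separated molecules.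

A standard state is the fixed concentration of each dissolved species to which a free energy is referred. On the molar scale, the harmonic treatment yields a barrier of 23.8 kcal/mol at ωB97M-V/def2-TZVP//B3LYP-D3(BJ)/def2-SVP in the gas phase, in free energy (harmonic, 1 M), above the separated molecules. The low-mode treatment on that scale yields a barrier of 24.6 kcal/mol at ωB97M-V/def2-TZVP//B3LYP-D3(BJ)/def2-SVP in the gas phase, in free energy (low modes after Grimme, 1 M), above the separated molecules.

Next we leave the geometries alone and change only the method that prices them. Level after level on the same structures (the saddle point and the minima on both sides, from B3LYP-D3(BJ)/def2-SVP), the barrier in electronic energy above the separated molecules in the gas phase reads 5.9 kcal/mol at B3LYP-D3(BJ)/def2-SVP, 16.6 kcal/mol at B3LYP/6-31G(d), 8.8 kcal/mol at B3LYP-D3(BJ)/def2-TZVP, 4.0 kcal/mol at PBE0-D3(BJ)/def2-SVP and 11.5 kcal/mol at ωB97M-V/def2-TZVP. We then take the entries one by one against the level of the geometry itself. To begin with, going from B3LYP-D3(BJ)/def2-SVP to B3LYP/6-31G(d)//B3LYP-D3(BJ)/def2-SVP, in electronic energy in the gas phase, raises the barrier, counted from the separated molecules, by 10.7 kcal/mol. Next on the board, going from B3LYP-D3(BJ)/def2-SVP to B3LYP-D3(BJ)/def2-TZVP//B3LYP-D3(BJ)/def2-SVP, in electronic energy in the gas phase, raises the barrier, counted from the separated molecules, by 2.9 kcal/mol. The third comparison is this one: going from B3LYP-D3(BJ)/def2-SVP to PBE0-D3(BJ)/def2-SVP//B3LYP-D3(BJ)/def2-SVP, in electronic energy in the gas phase, lowers the barrier, counted from the separated molecules, by 1.9 kcal/mol.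

Last on the board, going from the gas phase to a conductor-like polarizable continuum model of acetonitrile at B3LYP-D3(BJ)/def2-SVP, in electronic energy, moves the barrier, counted from the separated molecules, by 0.7 kcal/mol: the two values count as about the same. With the other model of it, going from the gas phase to the SMD (solvation model based on density) continuum model of acetonitrile at B3LYP-D3(BJ)/def2-SVP, in electronic energy, moves the barrier, counted from the separated molecules, by 0.7 kcal/mol: the two values count as about the same. Turning to toluene, going from the gas phase to a conductor-like polarizable continuum model of toluene at B3LYP-D3(BJ)/def2-SVP, in electronic energy, moves the barrier, counted from the separated molecules, by 0.4 kcal/mol: the two values count as about the same. With its second model, going from the gas phase to the SMD (solvation model based on density) continuum model of toluene at B3LYP-D3(BJ)/def2-SVP, in electronic energy, moves the barrier, counted from the separated molecules, by 0.9 kcal/mol: the two values count as about the same.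

Where does the step lead, once the ring is closed? The step has a -27.4 kcal/mol reaction energy at B3LYP-D3(BJ)/def2-SVP in the gas phase, in electronic energy, between the minima at the two ends of the path. It also has a -33.4 kcal/mol reaction energy at ωB97M-V/def2-TZVP//B3LYP-D3(BJ)/def2-SVP in the gas phase, in electronic energy, between the minima at the two ends of the path.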